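`CC[CH:2]=[N+:4]=[N-:6].C[C:1](C(=O)C(F)(F)F)=[CH2:7]`

C2-C7 and N6-C1 are the two bonds to make in `CC[CH:2]=[N+:4]=[N-:6].C[C:1](C(=O)C(F)(F)F)=[CH2:7]>>CC[C@@H:2]1[N:4]=[N:6][C@:1](C)(C(=O)C(F)(F)F)[CH2:7]1`. Of the double bonds drawn on the left, C2-N4 drops to a single bond and C7-C1 drops to a single bond.

As drawn, from left to right, this step is a 1,3-dipolar cycloaddition of a diazo compound to an alkene.

What are the two molecules on the left? The diazo compound is `CC[CH:2]=[N+:4]=[N-:6]`. Its C2 bears one hydrogen and an ethyl group and is double-bonded to N4, which carries a formal positive charge, while the terminal N6 carries a formal negative charge. The alkene is `[CH2:7]=[C:1](C)C(=O)C(F)(F)F`. Its double bond runs from the methylene end, C7, to C1, and C1 bears a methyl group and a carbonyl group whose carbon holds a trifluoromethyl group.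

What stands on the right? The product `CC[C@H:2]1[CH2:7][C@@:1](C)(C(=O)C(F)(F)F)[N:6]=[N:4]1` is a neutral molecule with one five-membered ring of C2, N4, N6, C1 and C7, and the double bond of that ring joins N4 to N6.

What surrounds two of the carbons that gained a bond? C1 has N6, C7, the methyl group and the carbonyl group as its four neighbours. C2 has N4, C7, the ethyl group and one hydrogen. Both are stereocentres, each drawn with a defined configuration.

Reaction energies are differences between the separate, relaxed molecules of the two sides; electronic energies in the gas phase are used throughout; both levels are run on one set of geometries, from B3LYP-D3(BJ)/def2-SVP.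

This step's reaction energy reads -23.8 kcal/mol at B3LYP/def2-SVP and -33.0 kcal/mol at B3LYP-D3(BJ)/def2-SVP, a shift of -9.2 kcal/mol.

Among the 719 steps counted for this class, the shift has its median at -7.8 kcal/mol; -9.7 kcal/mol to -6.3 kcal/mol holds eight of ten; among those counted, this step lies inside that span.

With a further step of this class in hand, take 7.8 kcal/mol off the value at B3LYP/def2-SVP, and the result estimates its reaction energy at B3LYP-D3(BJ)/def2-SVP, allowing 1.9 kcal/mol, that span's farthest reach from its median; such a margin covers the move from one level to the other and says nothing of the error left at the second.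

For this step the rule yields -23.8 kcal/mol less 7.8 kcal/mol, that is -31.6 kcal/mol; the calculation at B3LYP-D3(BJ)/def2-SVP has -33.0 kcal/mol; the difference, 1.4 kcal/mol, is inside the margin.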